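What exactly do people mean by "the barrier" of this step, when one saddle point can be quoted with several numbers?

Let us start with the atoms, because the question needs a step to stand on. The reaction is `CC[C:5](=O)[O:7]/[C:3](C)=[N:2]/C(C)(C)C>>CC[C:5](=O)[N:2](C(C)(C)C)[C:3](C)=[O:7]`. On the left, C5 carries an ethyl group and a carbonyl oxygen, and it is bonded to O7. O7 is also bonded to C3, which bears a methyl group and is double-bonded to N2. N2 carries a tert-butyl group. Now compare the two sides: N2-C5 forms and O7-C5 breaks, C3-O7 rises to a double bond, and C3-N2 drops to a single bond. C5 thus moves from oxygen to nitrogen. The step drawn here, read from left to right, is a Mumm rearrangement.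

So two questions are open. How high is the climb to the saddle point, and how does the answer depend on what we count and where we start?

Here is our convention: unless something else is named, barriers are counted from the reactant at its lowest located minimum and given in electronic energy, in the gas phase, at ωB97M-V/def2-TZVP//B3LYP-D3(BJ)/def2-SVP. On that footing, the step faces a 17.6 kcal/mol barrier at ωB97M-V/def2-TZVP//B3LYP-D3(BJ)/def2-SVP in the gas phase, in electronic energy, above the reactant at its lowest located minimum.

Now take the kinds of energy one at a time. Adding the vibrational ground state, the step has a 16.9 kcal/mol barrier at ωB97M-V/def2-TZVP//B3LYP-D3(BJ)/def2-SVP in the gas phase, in electronic energy with zero-point energy, above the reactant at its lowest located minimum. Next comes a 16.6 kcal/mol barrier at ωB97M-V/def2-TZVP//B3LYP-D3(BJ)/def2-SVP in the gas phase, in enthalpy, above the reactant at its lowest located minimum. The step then shows an 18.0 kcal/mol barrier at ωB97M-V/def2-TZVP//B3LYP-D3(BJ)/def2-SVP in the gas phase, in free energy (harmonic, 1 atm), above the reactant at its lowest located minimum.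

Soft vibrations need a word of their own. The treatment of low modes after Grimme gives each vibration an entropy between that of a harmonic oscillator and that of a free rotor, the softer the vibration the closer to the rotor, while zero-point energy and enthalpy stay harmonic. With that treatment, the step has a 17.5 kcal/mol barrier at ωB97M-V/def2-TZVP//B3LYP-D3(BJ)/def2-SVP in the gas phase, in free energy (low modes after Grimme, 1 atm), above the reactant at its lowest located minimum.

The standard state comes next. The harmonic treatment offers an 18.0 kcal/mol barrier at ωB97M-V/def2-TZVP//B3LYP-D3(BJ)/def2-SVP in the gas phase, in free energy (harmonic, 1 M), above the reactant at its lowest located minimum. The treatment after Grimme offers a 17.5 kcal/mol barrier at ωB97M-V/def2-TZVP//B3LYP-D3(BJ)/def2-SVP in the gas phase, in free energy (low modes after Grimme, 1 M), above the reactant at its lowest located minimum.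

You can also read the kinds of energy as shifts. At B3LYP-D3(BJ)/def2-SVP in the gas phase, enthalpy in place of electronic energy moves the barrier, counted from the reactant at its lowest located minimum, by 1.0 kcal/mol: the two values count as about the same. At B3LYP-D3(BJ)/def2-SVP in the gas phase, free energy (low modes after Grimme, 1 atm) in place of electronic energy moves the barrier, counted from the reactant at its lowest located minimum, by 0.1 kcal/mol: the two values count as about the same.

From where does the count begin? Every barrier so far starts at the reactant's lowest minimum. The minimum at the reactant end of the path is a starting point of its own, and from there the step has a 14.9 kcal/mol barrier at ωB97M-V/def2-TZVP//B3LYP-D3(BJ)/def2-SVP in the gas phase, in electronic energy, above the minimum at the reactant end of the path.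

And where does the step lead? The step shows a reaction energy of -10.1 kcal/mol at B3LYP-D3(BJ)/def2-SVP in the gas phase, in electronic energy, between the minima at the two ends of the path. It also shows a reaction energy of -9.3 kcal/mol at ωB97M-V/def2-TZVP//B3LYP-D3(BJ)/def2-SVP in the gas phase, in electronic energy, between the minima at the two ends of the path.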